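`O=[C:9]([CH:1]=[N+:6]=[N-:4])[CH2:5]CF`

Three bonds have to be made or broken in this step: C5-C1 forms, while C5-C9 and C1-N6 break. In the same step, C9-C1 rises to a double bond, and N6-N4, drawn as a double bond in the reactant, becomes the triple bond of dinitrogen.

The reactant is `O=[C:9]([CH:1]=[N+:6]=[N-:4])[CH2:5]CF`, an open-chain ketone with no ring. Its carbonyl carbon C9 bears the oxygen and two carbon neighbours. One neighbour is C1, a diazo carbon with one hydrogen. C1 is attached to N6, which carries a formal positive charge, and N4 at the end of the diazo group carries a formal negative charge. The other neighbour of C9 is C5, a methylene carbon. C5 in turn bears a fluoromethyl group, whose carbon is not one of the reacting atoms.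

The two nitrogen atoms N6 and N4 leave the carbon chain as dinitrogen, `N#N`. Neither product carries a formal charge. The carbon-containing product is the ketene `O=[C:9]=[CH:1][CH2:5]CF`. The oxygen stays on C9, which ends up with oxygen and C1 as its two neighbours. C1 keeps its hydrogen and now bears C5 where it bore nitrogen. C5 keeps its two hydrogens and its fluoromethyl group, and the group travels with C5 from C9 to C1. The fluorine stays on its own carbon throughout.

The four carbons are thus connected in a new sequence. In the reactant, C9 stands between C1 and C5, with C1 at one end of the chain. In the ketene, C1 stands between C9 and C5, with C9 at one end of the chain and the fluorine-bearing carbon at the other.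

56 reactions that we have computed ourselves make up a card of this reaction's class: each, as drawn, a Wolff rearrangement, each with a path that joins its two ends; all of them start from a diazoketone in which a primary carbon shifts (Wolff). A barrier counts from the minimum at the reactant end of the path; all energies are electronic, at ωB97M-V/def2-TZVP//B3LYP-D3(BJ)/def2-SVP in the gas phase. The card's barriers have a median of 34.0 kcal/mol; eight of ten lie between 33.0 kcal/mol and 36.1 kcal/mol. As an estimate for a member left out, the median of the others has a mean absolute error of 1.0 kcal/mol; for 88% of the members it lies within two kcal/mol. This reaction's own estimate, made without it, is 34.0 kcal/mol. Calculated, the barrier is 33.6 kcal/mol. That lies inside the span of the card's middle eight tenths. At 0.4 kcal/mol too high, the estimate's miss is smaller than the card's mean error of 1.0 kcal/mol. At the saddle point, for C5-C1 the card's middle eight tenths run from 2.20 Å to 2.24 Å, the card's estimate is 2.22 Å, the calculated length 2.21 Å; for C5-C9 the card's middle eight tenths run from 1.59 Å to 1.64 Å, the card's estimate is 1.60 Å, the calculated length 1.60 Å; for C1-N6 the card's middle eight tenths run from 2.11 Å to 2.23 Å, the card's estimate is 2.19 Å, the calculated length 2.22 Å. The saddle point is central, judged by how far the bond changes have come.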